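Which bonds have to be made and broken in `COC(=O)[N-:2][N+:1](C)=[CH2:9].C[Se][CH:8]=[CH2:7]>>COC(=O)[N:2]1[N:1](C)[CH2:9][CH2:7][C@H:8]1[Se]C`?

The step drawn here, read from left to right, is a 1,3-dipolar cycloaddition of an azomethine imine to an alkene.

Two bonds have to be made: C9-C7 and N2-C8. None of the drawn bonds is lost outright. C9-N1 drops to a single bond, and C7-C8 drops to a single bond. Now let us take the molecules one at a time. The molecule on the left is a chain of three atoms, N2, N1 and C9. N2 carries a negative formal charge and a methoxycarbonyl group. N1 carries a positive formal charge and a methyl group, and it is double-bonded to C9, a methylene end. The other molecule is a small alkene: C7 is its methylene end, and C8 bears one hydrogen and a methylseleno group. On the product side stands one neutral molecule, a saturated ring of five atoms in which two nitrogens are neighbours. In this ring, N1 and N2 carry no formal charge. C9 and C7 are methylene groups, each with two ring neighbours. C8 is a stereocentre, drawn with one configuration, and it holds its hydrogen, the selenium, N2 and C7.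

The comparison is of electronic energies in the gas phase; the two levels differ in how the energy is computed, not in the structures: the geometries are those of B3LYP-D3(BJ)/def2-SVP; by reaction energy is meant the difference between the separate, relaxed molecules of the two sides. From B3LYP-D3(BJ)/def2-SVP to B3LYP-D3(BJ)/def2-TZVP this step's reaction energy goes from -52.3 kcal/mol to -43.4 kcal/mol; that is a shift of +8.9 kcal/mol. Over 238 counted steps of this class, the median shift is +8.8 kcal/mol, with eight of ten between +8.0 kcal/mol and +10.1 kcal/mol; this step, one of those counted, lies inside that span. Given a further step of the class, the reaction energy at B3LYP-D3(BJ)/def2-TZVP is estimated as the one at B3LYP-D3(BJ)/def2-SVP plus 8.8 kcal/mol, give or take 1.3 kcal/mol, that span's farthest reach from its median; what the margin covers is the shift's spread among the counted steps, not the error of either level. Worked on this step, -52.3 kcal/mol plus 8.8 kcal/mol makes -43.5 kcal/mol, against -43.4 kcal/mol at B3LYP-D3(BJ)/def2-TZVP, a gap of 0.1 kcal/mol, inside the margin.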